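`C/[CH:1]=[CH:6]/[CH:2]=[CH2:3].Fc1cccc([CH:7]=[O:9])c1`

Draw the four dienes side by side and the group on C1 is the one thing that differs. In the methyl member the diene is `[CH2:3]=[CH:2]/[CH:6]=[CH:1]/C`, with a methyl group sitting directly on C1, the end carbon of the chain C1, C6, C2, C3. The methylthio member, `[CH2:3]=[CH:2]/[CH:6]=[CH:1]/SC`, puts a sulfur on that carbon, and the sulfur carries a methyl group of its own. The fluoro member, `[CH2:3]=[CH:2]/[CH:6]=[CH:1]/F`, puts a single fluorine there, which gives that member two fluorines in all, one on C1 and one on the benzene ring of the aldehyde. The acetyl member, `[CH2:3]=[CH:2]/[CH:6]=[CH:1]/C(C)=O`, puts a carbonyl carbon on C1, and that carbonyl stands right beside the C1-C6 double bond as drawn. Sorted by the atom that touches C1, two members are joined through carbon, methyl and acetyl, and two through an atom other than carbon, methylthio and fluoro. The other end of the diene, C3, is a bare methylene in all four, and C6 and C2 each carry one hydrogen.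

The partner stays the same throughout. It is the aldehyde `[O:9]=[CH:7]c1cccc(F)c1`, with its carbonyl carbon C7 on a benzene ring that bears a fluorine meta to it, and with the carbonyl oxygen O9 at the other end of that double bond.

For the methyl member the step as drawn is `C/[CH:1]=[CH:6]/[CH:2]=[CH2:3].Fc1cccc([CH:7]=[O:9])c1>>C[C@H:1]1[CH:6]=[CH:2][CH2:3][O:9][C@H:7]1c1cccc(F)c1`. The same atoms react in all four members. C1-C7 forms and C3-O9 forms, and these two new bonds close a ring. In the product, `C[C@H:1]1[CH:6]=[CH:2][CH2:3][O:9][C@H:7]1c1cccc(F)c1`, that ring holds C1, C6, C2, C3, O9 and C7. C6-C2 rises to a double bond, while C1-C6, C2-C3 and C7-O9 each drop to a single bond. The varied group ends up on a ring carbon next to C7, and C7 bears the fluorinated benzene ring. Each product is drawn with a set configuration at C1 and at C7.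

From the drawings alone one would expect the group on C1 to matter through its electrons. The forecaster reasoned that the aldehyde would be the electron-poor partner. The forecaster reasoned that the barrier would depend mainly on how well the diene could donate into the empty orbital of the carbonyl group. The forecaster thought that the sulfur lone pair would conjugate with the diene and raise its donor orbital. It reasoned, mistakenly, that this would also place extra electron density on C1, where a new bond would form; such conjugation in fact sends that density to C6 and the far end, C3. The forecaster judged that the methylthio member would have the lowest barrier. The forecaster expected that the small methyl group would come next as a mild donor. The forecaster judged that the fluoro member would sit higher because its inductive pull would leave the diene slightly poorer than methyl would. The forecaster expected that the acetyl member would have the highest barrier because its carbonyl would drain a diene facing an already poor partner.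

Now for the calculation. The level is ωB97M-V/def2-TZVP//B3LYP-D3(BJ)/def2-SVP in the gas phase, the energies are given in electronic energy and a barrier is counted from the separated molecules, unless something else is named. The members are compared by their endo transition states, and the exo ones are left out.

Next, the four barriers.

The blind forecast that the barriers would rise in the order the methylthio member, the methyl member, the fluoro member and the acetyl member does not hold: in rising order of the barrier in electronic energy above the separated molecules at ωB97M-V/def2-TZVP//B3LYP-D3(BJ)/def2-SVP in the gas phase: the acetyl member, 23.5 kcal/mol, and the methylthio member, 24.2 kcal/mol, about the same; the fluoro member, 25.3 kcal/mol, and the methyl member, 25.3 kcal/mol, about the same.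

The series spans a range of 1.8 kcal/mol between the lowest and the highest value of the barrier in electronic energy above the separated molecules at ωB97M-V/def2-TZVP//B3LYP-D3(BJ)/def2-SVP in the gas phase in the series.

Next comes the energy of the whole step, from the two separate molecules to the ring. In rising order of the reaction energy in electronic energy between the separate, relaxed molecules of the two sides at ωB97M-V/def2-TZVP//B3LYP-D3(BJ)/def2-SVP in the gas phase: the fluoro member, -24.1 kcal/mol, and the methylthio member, -23.9 kcal/mol, and the methyl member, -23.5 kcal/mol, about the same; the acetyl member, -20.5 kcal/mol.

Now the transition state, where the reacting atoms form a ring of six atoms in every member. Start at the oxygen end, where O9 reaches C3. In rising order of the length of C3-O9 at the transition state: the methylthio member, 1.79 Å; the acetyl member, 1.83 Å; the methyl member, 1.91 Å, and the fluoro member, 1.94 Å, about the same.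

Does the barrier go with the length of C3-O9?

Among the four members, in every pair that differs in both, the lower barrier in electronic energy above the separated molecules at ωB97M-V/def2-TZVP//B3LYP-D3(BJ)/def2-SVP in the gas phase goes with the shorter C3-O9 distance at the transition state.

The other new bond is C1-C7. The optimised structures have C1-C7 measuring 2.31 Å at the transition state of the methylthio member and C1-C7 measuring 2.22 Å at the transition state of the acetyl member. The two remaining members have C1-C7 measuring 2.12 Å at the transition state of the methyl member and C1-C7 measuring 2.09 Å at the transition state of the fluoro member.

Does the barrier go with the length of C1-C7?

Among the four members, in every pair that differs in both, the lower barrier in electronic energy above the separated molecules at ωB97M-V/def2-TZVP//B3LYP-D3(BJ)/def2-SVP in the gas phase goes with the longer C1-C7 distance at the transition state.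

Bond order comes next. By bond order is meant the Wiberg bond order in the IAO basis, at B3LYP-D3(BJ)/def2-SVP. The transition state is central in all four members. Each new bond can be followed on its own. For the bond at the carbon end, in rising order of the share of its change in bond order that C1-C7 has made at the transition state: the methylthio member, 34%, and the acetyl member, 37%, about the same; the fluoro member, 43%, and the methyl member, 44%, about the same. At the oxygen end, in rising order of the share of its change in bond order that C3-O9 has made at the transition state: the fluoro member, 44%, and the methyl member, 46%, about the same; the acetyl member, 52%, and the methylthio member, 55%, about the same.

How evenly the two bonds change is the last quantity to look at. In rising order of the synchronicity at the transition state: the methylthio member, 0.76; the acetyl member, 0.83; the methyl member, 0.98, and the fluoro member, 0.99, about the same.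

Now the members one at a time. At the transition state of the methylthio member, C1-C7 is less advanced than C3-O9. C3-O9 and C1-C7 are about equally far along at the transition state of the methyl member, and C3-O9 and C1-C7 are about equally far along at the transition state of the fluoro member.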